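Student: How high is the barrier of this step, when one saddle point seems to carry several numbers?

Tutor: Start with the drawing, before any number: `CCC[CH2:3][OH:1].Fc1ccccc1[N:5]=[CH2:6]>>CCC[CH:3]=[O:1].Fc1ccccc1[NH:5][CH3:6]`. On the left, C3 carries the propyl chain, H3 and the oxygen O1, and O1 carries H1. In the other molecule, N5 bears a phenyl ring with a fluorine on the ring carbon beside the point of attachment, and N5 is double-bonded to the methylene carbon C6. Now read across the arrow. H3-C3 breaks and H3-C6 forms, while O1-H1 breaks and H1-N5 forms. C3-O1 rises to a double bond and C6-N5 drops to a single bond.

The step drawn here, read from left to right, is an uncatalysed transfer of two hydrogens from an alcohol to an imine.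

From the structures alone, one would expect a demanding step. The forecaster reasoned that the two hydrogens would move in one event. It thought the oxygen would hand its proton to a weakly basic nitrogen while a hydride would shift onto a poorly electrophilic carbon. It judged that the fluorinated ring would help the hydride and hinder the proton, and it judged that these effects would roughly cancel. On the overall balance, the forecaster reasoned that the alcohol half would cost energy and that the imine half would release it. It expected the conjugation of the imine with the ring to reduce that release, and it expected the conjugation of the amine with the ring to partly compensate. The forecaster concluded that the reaction would run downhill.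

Now for the numbers: the level is ωB97M-V/def2-TZVP//B3LYP-D3(BJ)/def2-SVP in the gas phase, the energies are given in electronic energy and a barrier is counted from the separated molecules, unless something else is named. The calculation gives a barrier of 25.1 kcal/mol at ωB97M-V/def2-TZVP//B3LYP-D3(BJ)/def2-SVP in the gas phase, in electronic energy, above the separated molecules. The blind forecast of 38.0 kcal/mol for the barrier in electronic energy above the separated molecules at ωB97M-V/def2-TZVP//B3LYP-D3(BJ)/def2-SVP in the gas phase was 12.9 kcal/mol too high.

That is one number for one saddle point, so let us keep the structures and change the method. On the geometries optimised at B3LYP-D3(BJ)/def2-SVP, the saddle point's and those of the minima on both sides, the barrier in electronic energy above the separated molecules in the gas phase comes to 14.3 kcal/mol at B3LYP-D3(BJ)/def2-SVP, 24.1 kcal/mol at B3LYP/6-31G(d), 16.7 kcal/mol at B3LYP-D3(BJ)/6-31G(d), 23.0 kcal/mol at ωB97X-D/def2-TZVP and 25.1 kcal/mol at ωB97M-V/def2-TZVP. Take the shifts one at a time. First, from B3LYP-D3(BJ)/def2-SVP to B3LYP/6-31G(d)//B3LYP-D3(BJ)/def2-SVP the barrier, counted from the separated molecules, rises by 9.8 kcal/mol; both barriers are in electronic energy in the gas phase. Next, from B3LYP-D3(BJ)/def2-SVP to B3LYP-D3(BJ)/6-31G(d)//B3LYP-D3(BJ)/def2-SVP the barrier, counted from the separated molecules, rises by 2.4 kcal/mol; both barriers are in electronic energy in the gas phase. Last, from B3LYP-D3(BJ)/def2-SVP to ωB97X-D/def2-TZVP//B3LYP-D3(BJ)/def2-SVP the barrier, counted from the separated molecules, rises by 8.7 kcal/mol; both barriers are in electronic energy in the gas phase.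

Finally, look at where the step leads. The step has a -10.4 kcal/mol reaction energy at ωB97M-V/def2-TZVP//B3LYP-D3(BJ)/def2-SVP in the gas phase, in electronic energy, between the minima at the two ends of the path. It also carries a -10.7 kcal/mol reaction energy at B3LYP-D3(BJ)/def2-SVP in the gas phase, in electronic energy, between the minima at the two ends of the path. The calculation adds a -14.6 kcal/mol reaction energy at ωB97M-V/def2-TZVP//B3LYP-D3(BJ)/def2-SVP in the gas phase, in electronic energy, between the separate, relaxed molecules of the two sides. The blind forecast of -8.0 kcal/mol for the reaction energy in electronic energy between the separate, relaxed molecules of the two sides at ωB97M-V/def2-TZVP//B3LYP-D3(BJ)/def2-SVP in the gas phase was 6.6 kcal/mol too high.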